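`O[O:4][CH:9](O)[CH:3]=[O:1]`

C3-O4 and C9-O1 have to form and C9-O4 has to break in the step in front of you: `O[O:4][CH:9](O)[CH:3]=[O:1]>>O[O:4][CH:3]1[O:1][CH:9]1O`. This step is classed by the bonds that change in it: two carbon-oxygen bonds form, a carbon-oxygen bond breaks and a carbon-oxygen double bond becomes a single bond; the other members are steps that start from one molecule, taken from two public data sets and computed anew, that share this pattern. In the steps of one class the same bonds change and the same ones share an atom; the members have at most 10 non-hydrogen atoms.

What are you looking at on the left? It is one small molecule with a chain of two carbons, and it is both an aldehyde and a hydroperoxide. C3 is the aldehyde carbon: it carries one hydrogen and a double bond to O1. C9 is its neighbour, and it carries one hydrogen, a hydroxyl group and a hydroperoxy group attached through O4. Where does the hydroperoxy group go? You find it on C3, bound through O4. And what does C9 take up in exchange? It takes up O1, the aldehyde oxygen, and C3-O1 drops to a single bond. The product is an epoxide, and its new three-membered ring is made of C3, O1 and C9. C3 now bears the hydroperoxy group and its hydrogen, C9 the hydroxyl group and its hydrogen. What does the saddle point look like? There the reacting atoms C3, O4, C9 and O1 form a ring of four atoms.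

Counted from the minimum at the reactant end of the path: electronic energies, gas phase, geometries from B3LYP-D3(BJ)/def2-SVP throughout. At B3LYP/def2-SVP this step's barrier is 57.5 kcal/mol, at B3LYP-D3(BJ)/def2-SVP 58.0 kcal/mol: a move by +0.5 kcal/mol. Its class, 72 steps computed alike, has a median of -0.2 kcal/mol for that change, with eight of ten from -0.8 kcal/mol to +0.4 kcal/mol: this step lies over the upper end of that span. In the median the class hardly moves, by -0.2 kcal/mol: what matters is the allowance; what carries over to a next step computed alike is the barrier at B3LYP/def2-SVP plus the class's median, with an allowance of 0.6 kcal/mol, as an estimate of the barrier at B3LYP-D3(BJ)/def2-SVP: the sum lay that near in eight of ten or more of the steps counted. Left as it stands, this step's 57.5 kcal/mol at B3LYP/def2-SVP lies 0.5 kcal/mol from its barrier at B3LYP-D3(BJ)/def2-SVP; the class's median added gives a sum of 57.3 kcal/mol, 0.7 kcal/mol away: outside the allowance; on this step the median added makes the miss larger, not smaller. This step is one of the 72 steps counted.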